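Here is the step on the board: `COc1ccc([Se:9]C)cc1.FC(F)(F)[C:7](=[O:1])[O:8][OH:4]>>COc1ccc([Se@@:9](C)=[O:4])cc1.FC(F)(F)[C:7]([OH:1])=[O:8]`. Which bonds have to be made and broken? Se9-O4 forms and H4-O1 forms, while O4-H4 breaks and O4-O8 breaks. The step drawn here, read from left to right, is an oxidation of a selenide to the selenoxide by a peracid. Now sort out the players: partner A is `COc1ccc([Se:9]C)cc1`, which bears Se9, and partner B is `[O:1]=[C:7]([O:8][OH:4])C(F)(F)F`, which bears O1, O4, H4, C7 and O8.

Which groups sit on the reacting atoms? Se9 carries a methyl group and a benzene ring, and that ring bears a methoxy group para to Se9. C7 carries the trifluoromethyl group, with a double bond to O1 and a single bond to O8. O8 holds O4, and O4 holds H4. You can see from the drawing that the hydrogen moves across to O1. In the drawn product, C7-O1 drops to a single bond and O8-C7 rises to a double bond.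

That leaves you with open questions. Does O4 reach Se9 while H4 still sits on O4? Which partner gives electrons? And what does the step cost?

Go to the transition state. The optimised structure has Se9-O4 at 2.51 Å and H4-O1 at 1.90 Å and O4-H4 at 0.99 Å and O4-O8 at 1.65 Å at the transition state. How far has each bond come? By bond order is meant the Wiberg bond order in the IAO basis, by charge the IAO charge, at B3LYP-D3(BJ)/def2-SVP. Take the new bond to selenium: Se9-O4 has made 21% of its change in bond order at the transition state. For the peroxide bond, O4-O8 has made 29% of its change in bond order. On the hydrogen's side, O4-H4 has made -10% of its change in bond order, and H4-O1 has made 11% of its change in bond order. On average the four forming and breaking bonds stand at 13% of their change in bond order, and this is an early transition state.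

And the sequence along the path? Along the path O4-O8 changes before O4-H4, and along the path Se9-O4 changes before O4-H4. Along the path H4-O1 and O4-H4 change together. The path has a single stage.

Which partner gives electrons? Partner A has given up 0.27 e of charge at the transition state, and partner B has taken up 0.27 e of charge at the transition state. For the orbitals, the gap from the HOMO of partner A to the LUMO of partner B at B3LYP-D3(BJ)/def2-SVP, 4.1 eV, is smaller than the gap from the HOMO of partner B to the LUMO of partner A at B3LYP-D3(BJ)/def2-SVP, 8.2 eV.

How high is the barrier? The level is PBE0-D3(BJ)/def2-SVP//B3LYP-D3(BJ)/def2-SVP in the gas phase, the energies are given in electronic energy and a barrier is counted from the complex of the two partners, unless something else is named. The climb comes out as a 9.0 kcal/mol barrier above the complex of the two partners, in electronic energy at PBE0-D3(BJ)/def2-SVP//B3LYP-D3(BJ)/def2-SVP in the gas phase. What does it take to bend each partner into shape? The electronic distortion energy of partner A at B3LYP-D3(BJ)/def2-SVP in the gas phase, 0.3 kcal/mol, is smaller than that of partner B, 10.4 kcal/mol. Against that stands an electronic interaction energy of -15.2 kcal/mol between the two distorted partners at the transition state at B3LYP-D3(BJ)/def2-SVP in the gas phase.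

Where does the step end? The calculation arrives at a -44.0 kcal/mol reaction energy between the minima at the two ends of the path, in electronic energy at PBE0-D3(BJ)/def2-SVP//B3LYP-D3(BJ)/def2-SVP in the gas phase.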